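How high is the barrier for `[H]/[C-:9]=[NH+:4]/[CH2:2][CH:6](O)O>>O[CH:6](O)[CH:9]1[NH:4][CH2:2]1`, and what does its transition state look like?

The forecaster's first thought went to C9. The forecaster pictured C9 as a carbene carbon in all but name, with a filled orbital ready to attack and an empty orbital fed by the positive nitrogen N4.

Before we follow that thought further, let us read the drawing together. In the reactant, C9 carries one hydrogen and a formal negative charge, and it is doubly bonded to N4, which carries a formal positive charge. N4 is joined to C2, and C2 is joined to C6, which bears two hydroxyl groups. In the product, C6 sits on C9, and C2 is bonded to both C9 and N4. So C6-C9 forms, C9-C2 forms, C6-C2 breaks and C9-N4 drops to a single bond. The product carries a three-membered ring of two carbons and one nitrogen.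

Now back to the forecaster. The forecaster reasoned that insertion of such a carbon into a saturated carbon-carbon bond should be demanding. It expected the geometry to be tight, with the migration running inside a forming ring. The forecaster judged that the two hydroxyl groups on C6 would help by stabilizing positive charge on that carbon. It also reasoned that the nitrogen would cut both ways, since it should lower the reactivity of C9 and raise the cost of disturbing its link to N4. The forecaster concluded with a single figure for the barrier. The forecaster pictured a triangle of C2, C6 and C9 at the transition state. It expected both new bonds to be partly formed. The forecaster assumed a definite length for each of C6-C9 and C9-C2. It concluded that the transition state should sit roughly midway between the open chain and the ring, which would make it central.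

Now to the calculation, one item at a time. Begin at the saddle point itself: it has a single imaginary frequency of 579i cm-1, and the path has a single stage.

The bond that must break starts from a C6-C2 distance of 1.52 Å at the reactant end of the path. At the saddle point the same bond shows a C6-C2 distance of 1.89 Å at the transition state.

Next comes the new bond at C6, whose yardstick is a C6-C9 distance of 1.52 Å at the product end of the path. The optimised transition state has a C6-C9 distance of 2.01 Å at the transition state; the forecast of 2.10 Å for C6-C9 was 0.09 Å too long, which counts as a hit.

The ring bond has its own yardstick in a C9-C2 distance of 1.49 Å at the product end of the path. At the saddle point this bond comes to a C9-C2 distance of 1.82 Å at the transition state. The forecast of 1.95 Å for C9-C2 was 0.13 Å too long, which counts as a hit.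

Set side by side, C9-C2 at the transition state, 1.82 Å, is shorter than C6-C9, 2.01 Å, and C6-C2 at the transition state, 1.89 Å, is longer than C9-C2, 1.82 Å.

What moves in the imaginary mode? Of the stretching of the three forming and breaking bonds in the imaginary mode, C6-C2 makes up 51%. Of the stretching of the three forming and breaking bonds in the imaginary mode, C6-C9 makes up 41%, and of the stretching of the three forming and breaking bonds in the imaginary mode, C9-C2 makes up 9%.

Distances tell us the geometry, and bond orders tell us how the bonding stands. Charges are IAO charges and bond orders are Wiberg bond orders in the IAO basis, at B3LYP-D3(BJ)/def2-SVP. The transition state shows a bond order of 0.41 for C6-C9 at the transition state, a bond order of 0.48 for C9-C2 and a bond order of 0.54 for C6-C2. The bond to nitrogen stands at a bond order of 1.03 for C9-N4.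

Each of the three can also be measured against its value at the far end of the path. C6-C9 has covered 42% of the way to its product bond order, and C9-C2 has covered 47% of the way to its product bond order. C6-C2 has covered 45% of the way to its product bond order, and the three forming and breaking bonds have made 45% of their change in bond order on average. On the place of the saddle point along the path, the blind forecast that the transition state would be central holds: the transition state is central.

That leaves the energies, the part of your question we have saved for the end. Unless something else is named, an energy here is an electronic energy at ωB97M-V/def2-TZVP on geometries from B3LYP-D3(BJ)/def2-SVP in the gas phase, and a barrier is counted from the minimum at the reactant end of the path. Across the whole step the calculation gives a reaction energy of -23.2 kcal/mol in electronic energy between the minima at the two ends of the path at ωB97M-V/def2-TZVP//B3LYP-D3(BJ)/def2-SVP in the gas phase. To reach the transition state, the molecule has to cross a barrier in electronic energy above the minimum at the reactant end of the path at ωB97M-V/def2-TZVP//B3LYP-D3(BJ)/def2-SVP in the gas phase that comes to 87.9 kcal/mol. The blind forecast of 35.0 kcal/mol for the barrier in electronic energy above the minimum at the reactant end of the path at ωB97M-V/def2-TZVP//B3LYP-D3(BJ)/def2-SVP in the gas phase was 52.9 kcal/mol too low.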